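`CC[C:7]#[N+:8][N-:4]C.C[C:6]#[C:5]CO>>CC[c:7]1[n:8][n:4](C)[c:6](C)[c:5]1CO`

`CC[C:7]#[N+:8][N-:4]C.CS[C:5]#[C:6]C>>CC[c:7]1[n:8][n:4](C)[c:6](C)[c:5]1SC`

The pair shown is made of two reactions of a single class: each time, from left to right as drawn, a 1,3-dipolar cycloaddition of a nitrile imine to an alkyne.

One group on C5 separates the two structures: the hydroxymethyl member carries a hydroxymethyl group there, the methylthio member a methylthio group, attached through its sulfur atom. On the left-hand side of each reaction stand two molecules. One is the nitrile imine, the same in both members: C7 bears an ethyl group and is triply bonded to N8, which carries a positive formal charge, and N8 is joined to N4, which bears a methyl group and a negative formal charge. The other is the alkyne, whose triple bond joins C5 to C6, with a methyl group on C6. On the right-hand side stands one molecule, a five-membered ring of C7, N8, N4, C6 and C5 with no formal charges. Two bonds are new on the right-hand side: C7-C5 and N4-C6. The two triple bonds of the left-hand side are gone: C7-N8 and C5-C6 stand as ring bonds on the right-hand side. The changed group sits directly on C5, an atom whose bonds change: on an alkyne carbon on the left-hand side, on a ring carbon between C7 and C6 on the right-hand side.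

The same structures, optimised at B3LYP-D3(BJ)/def2-SVP, are used for both kinds of energy, and the harmonic frequencies come from that level; for both members the reaction energy is taken between the separate, relaxed molecules of the two sides, right-hand side less left-hand side; two reaction energies within 1.0 kcal/mol of each other are too close to call; otherwise the more negative one is named as the lower; only the kind of energy changes; level and medium stay B3LYP-D3(BJ)/def2-SVP and the gas phase; the conditions behind a free energy are an ideal gas at 1 atm for each molecule, and 298.15 K; where two molecules become one, the free motion of two is traded for vibration in one, and the entropy so lost puts the reaction energy in free energy above the electronic one.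

The hydroxymethyl member has a reaction energy of -111.3 kcal/mol in electronic energy, the methylthio member one of -111.6 kcal/mol; neither is named as the lower, since 0.3 kcal/mol is too close to call.

Taken in free energy, the reaction energy is -89.7 kcal/mol in the hydroxymethyl member's case and -91.7 kcal/mol in the methylthio member's, so that the methylthio member lies 2.0 kcal/mol lower.

On paper, the methylthio member's reaction forwards and the hydroxymethyl member's backwards add up to an exchange, whose energy is the methylthio member's reaction energy less the hydroxymethyl member's.

The shifts from electronic energy to free energy are +21.6 kcal/mol (the hydroxymethyl member) and +19.9 kcal/mol (the methylthio member); the difference reads -0.3 kcal/mol in electronic energy and -2.0 kcal/mol in free energy and so changes by 1.7 kcal/mol.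

For this class the count runs over 190 pairs, which draw on 199 reactions: 0.5 kcal/mol is the median size of a difference's change, 19.4 kcal/mol that of a reaction energy's shift; in eight pairs out of ten the change is 1.0 kcal/mol or less; ranking is possible in electronic energy for 136 pairs: in free energy the ranking comes out the same in 130, opposite in 1, too close to call in 5; this pair was itself counted for the class.

For a pair of the class that was not counted, the difference in electronic energy is kept as the estimate in free energy, with 1.0 kcal/mol either way covering eight cases out of ten; the ranking is kept in 130 of 136 ranked pairs; single reaction energies are shifted at least twice as much, 19.4 kcal/mol against 0.5 kcal/mol in the median; whether the harmonic treatment is right in itself, these counts do not say.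

This pair's own difference changes by 1.7 kcal/mol between the two settings, outside the rule's 1.0 kcal/mol; the call is too close in electronic energy; in free energy the lower reaction energy belongs to the methylthio member.

How often such an estimate holds was counted on some computed cases of the class; for further cases it may hold less often.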